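In `[H]\N=[CH:4]/[CH:8]=[CH:6]\N=N\[H]>>[H]/N=N/[CH2:6][CH:8]=[C:4]=N`, C4 bears H4 and an imine nitrogen with one hydrogen, C6 bears one hydrogen and a diazene group, a nitrogen-nitrogen double bond ending in a hydrogen, and C8, bearing one hydrogen, lies between them. The steps classed with this one are steps that start from one molecule, taken from a public data set and computed anew; they share one pattern of bonds with it: a carbon-hydrogen bond forms, a carbon-hydrogen bond breaks, a carbon-carbon single bond becomes a double bond and a carbon-carbon double bond becomes a single bond. The class takes in which changing bonds share an atom and leaves out all else in a structure; in size the members go up to 8 non-hydrogen atoms. The reactant is an open chain of six non-hydrogen atoms, three carbons and three nitrogens, with C8 joined to C4 by a single bond and to C6 by a double bond. H4 shifts from one end of the three-carbon chain to the other: the C4-H4 bond breaks and the C6-H4 bond forms. C4-C8 rises to a double bond and C6-C8 drops to a single bond. At the saddle point, C4, C8, C6 and H4 form a ring of four atoms. The product `[H]/N=N/[CH2:6][CH:8]=[C:4]=N` is a ketenimine: C4 now has double bonds to both C8 and its nitrogen and bears no hydrogen, and C6 is a methylene carbon bearing the former H4, a second hydrogen and the diazene group. Barriers from the minimum at the reactant end of the path, in electronic energy, in the gas phase, on geometries optimised at B3LYP-D3(BJ)/def2-SVP. This step's barrier reads 82.1 kcal/mol at B3LYP-D3(BJ)/def2-SVP and 83.8 kcal/mol at ωB97M-V/def2-TZVP, a move by +1.7 kcal/mol. The class's own record, 194 steps computed alike: a median move of +2.6 kcal/mol, eight of ten from +1.6 kcal/mol to +4.5 kcal/mol: this step lies inside that span. The barrier at ωB97M-V/def2-TZVP of a next step computed alike is estimated by its barrier at B3LYP-D3(BJ)/def2-SVP with the class's median added, give or take 1.9 kcal/mol: in the class itself that held for eight of ten or more of the steps. Left as it stands, this step's 82.1 kcal/mol at B3LYP-D3(BJ)/def2-SVP lies 1.7 kcal/mol from its barrier at ωB97M-V/def2-TZVP; the class's median added gives a sum of 84.7 kcal/mol, 0.9 kcal/mol away: within the allowance. The 194 steps counted include this step.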